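`Cl[C:8]([CH:2]=[CH2:3])=[CH2:9].O=C/[CH:6]=[CH:5]/C(F)(F)F>>O=C[C@@H:6]1[CH2:3][CH:2]=[C:8](Cl)[CH2:9][C@H:5]1C(F)(F)F`

`Cl[C:8]([CH:2]=[CH2:3])=[CH2:9].CO/[CH:5]=[CH:6]/C=O>>CO[C@@H:5]1[CH2:9][C:8](Cl)=[CH:2][CH2:3][C@H:6]1C=O`

Each of the two reactions drawn here, read from left to right, is a Diels-Alder reaction.

Same diene in both reactions: `[CH2:3]=[CH:2][C:8](=[CH2:9])Cl`, a chain of four carbons running C9, C8, C2, C3, with double bonds at C8-C9 and C3-C2 and a chlorine on the inner carbon C8. The dienophiles share their core as well: a carbon-carbon double bond C6-C5 with a formyl group on C6. The bond changes are also shared. C3-C6 forms and C9-C5 forms, giving two new bonds. Nothing breaks outright as drawn, but C6-C5, C3-C2 and C8-C9 each drop to a single bond, and C2-C8 rises to a double bond.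

The one group changed is the one on C5. The trifluoromethyl member has a carbon bearing three fluorines there, and the methoxy member has a methoxy group attached through its oxygen. C5 gains a bond in the reaction, so the changed group sits directly on a reacting atom, and that atom is the neighbour of the formyl-bearing C6.

The trifluoromethyl member gives `O=C[C@@H:6]1[CH2:3][CH:2]=[C:8](Cl)[CH2:9][C@H:5]1C(F)(F)F` and the methoxy member gives `CO[C@@H:5]1[CH2:9][C:8](Cl)=[CH:2][CH2:3][C@H:6]1C=O`. Each product is a cyclohexene, a six-membered ring made of C3, C2, C8, C9, C5 and C6.

The level B3LYP-D3(BJ)/def2-SVP and the gas phase apply to every barrier here; at 1.0 kcal/mol or less a gap counts as too close to call; one set of geometries, from B3LYP-D3(BJ)/def2-SVP, serves both kinds of energy, and the harmonic frequencies come from there too; either member's barrier starts from the separated molecules; for the free energies every molecule counts as an ideal gas at 1 atm and 298.15 K; two freely moving molecules have become one body at the saddle point, which trades translation and rotation for vibration, and the free energy counts this trade where the electronic energy does not. The members are compared by their endo transition states, and the exo ones are left out.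

In electronic energy the calculation gives 6.8 kcal/mol for the trifluoromethyl member and 18.3 kcal/mol for the methoxy member; the gap is 11.5 kcal/mol, and the lower barrier is the trifluoromethyl member's.

In free energy one finds a barrier of 22.2 kcal/mol for the trifluoromethyl member and of 32.7 kcal/mol for the methoxy member: the trifluoromethyl member has the lower barrier, by 10.5 kcal/mol.

Going from electronic energy to free energy, the barrier of the trifluoromethyl member moves by +15.4 kcal/mol, that of the methoxy member by +14.4 kcal/mol; with its sign, as the methoxy member's barrier less the trifluoromethyl member's, the gap reads +11.5 kcal/mol and then +10.5 kcal/mol: a move of 1.0 kcal/mol.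

With 3,505 pairs of 3,749 reactions of this class counted, the median size of a barrier's move is 15.0 kcal/mol, that of a gap's move 0.3 kcal/mol; 0.7 kcal/mol or less is the move of eight gaps in ten; among the 2,051 pairs with a called gap in electronic energy the order is the same in free energy for 1,832, the other way round for 1 and too close to call for 218; this pair is among those counted.

Should a further pair of this class come up, the gap in electronic energy stands for the gap in free energy, give or take 0.7 kcal/mol in eight cases of ten; the barriers themselves move at least twice as far: 15.0 kcal/mol in the median against 0.3 kcal/mol; these numbers leave aside how near the harmonic treatment comes to the truth.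

For this pair the gap's move is 1.0 kcal/mol: beyond the 0.7 kcal/mol that covers eight cases of ten; the pair's order holds: the trifluoromethyl member has the lower barrier in electronic energy and in free energy.

How often such an estimate holds was counted on some computed cases of the class; for further cases it may hold less often.

B3LYP-D3(BJ)/def2-SVP puts the electronic barriers too low: on the same geometries ωB97M-V/def2-TZVP gives 14.5 kcal/mol for the trifluoromethyl member and 24.9 kcal/mol for the methoxy member.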